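`COC(=O)[C:6]1=[C:5](c2ccccc2F)[N:8](C)[C:7](=[O:2])[C:3]1=[O:9]>>COC(=O)[C:6](/[C:5](c1ccccc1F)=[N:8]/C)=[C:3]=[O:9].[C-:7]#[O+:2]`

`COC(=O)[C:6]1=[C:5](F)[N:8](C)[C:7](=[O:2])[C:3]1=[O:9]>>COC(=O)[C:6](/[C:5](F)=[N:8]/C)=[C:3]=[O:9].[C-:7]#[O+:2]`

As drawn, from left to right, either reaction is a loss of carbon monoxide from a pyrrole-2,3-dione to an imidoylketene.

The 2-fluorophenyl member and the fluoro member share one frame: a five-membered ring of N8, C7, C3, C6 and C5. C7 carries the carbonyl oxygen O2 and is bonded to N8, an amide linkage. C3 carries the carbonyl oxygen O9 and is bonded to C7, so the two carbonyl groups stand side by side. A double bond joins C6 and C5. A methyl ester sits on C6 and a methyl group on N8. Both reactions break the ring bonds N8-C7 and C7-C3, and no bond forms between atoms that were previously apart. N8-C5 rises to a double bond, an imine linkage. C6-C5 drops to a single bond. C3-C6 rises to a double bond, which completes the ketene unit of C6, C3 and O9. C7-O2 rises to a triple bond. The one change lies on C5: the 2-fluorophenyl member bears there a benzene ring with fluorine on the carbon next to the point of attachment, and the fluoro member bears a single fluorine atom. C5 keeps its three neighbours, while both of its ring bonds change order as drawn. It stands next to N8, one end of a breaking bond. Each reaction yields two molecules: carbon monoxide, made of C7 and O2, and an open-chain ketene that retains the ester, the methyl group and the group on C5.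

The zero of both barriers is the reactant at its lowest located minimum; every barrier below is an electronic energy in the gas phase; a gap is called only where it is larger than 1.0 kcal/mol; the geometries come from B3LYP-D3(BJ)/def2-SVP for both levels. At M06-2X/def2-TZVP the calculation gives 42.6 kcal/mol for the 2-fluorophenyl member and 36.3 kcal/mol for the fluoro member; the fluoro member's is the lower by 6.3 kcal/mol. At ωB97M-V/def2-TZVP one finds a barrier of 42.7 kcal/mol for the 2-fluorophenyl member and of 36.6 kcal/mol for the fluoro member; between the two lies a gap of 6.1 kcal/mol, the fluoro member being the lower. From M06-2X/def2-TZVP to ωB97M-V/def2-TZVP the 2-fluorophenyl member's barrier moves by +0.1 kcal/mol and the fluoro member's by +0.3 kcal/mol; taken as the fluoro member's barrier less the 2-fluorophenyl member's, the gap is -6.3 kcal/mol at M06-2X/def2-TZVP and -6.1 kcal/mol at ωB97M-V/def2-TZVP, a move of 0.2 kcal/mol. Among 218 counted pairs that 155 reactions of the class form, a gap moves by 0.3 kcal/mol in the median where a barrier moves by 0.2 kcal/mol (sizes alone), and by 0.8 kcal/mol or less in eight pairs of ten; where the gap is called at M06-2X/def2-TZVP, in 142 pairs, the order holds at ωB97M-V/def2-TZVP in 131, turns in none and is too close to call in 11; this pair is among those counted. With a further pair of the class in view, carry the gap over from M06-2X/def2-TZVP to ωB97M-V/def2-TZVP unchanged and allow 0.8 kcal/mol, which covers eight cases of ten; a barrier's own median move, 0.2 kcal/mol, does not exceed a gap's 0.3 kcal/mol; these numbers are on the change of level alone, not on how true either level is. This pair's own move of the gap, 0.2 kcal/mol, lies within the 0.8 kcal/mol that covers eight cases of ten; and the order stands: the lower barrier is the fluoro member's at M06-2X/def2-TZVP and at ωB97M-V/def2-TZVP.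

How often such an estimate holds was counted on some computed cases of the class; for further cases it may hold less often.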